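`C[C:7](=[CH2:9])[C-:5](c1ccoc1)[N+:1](C)=[CH2:6]`

C6-C9 is the bond that has to be made in `C[C:7](=[CH2:9])[C-:5](c1ccoc1)[N+:1](C)=[CH2:6]>>C[C:7]1=[C:5](c2ccoc2)[N:1](C)[CH2:6][CH2:9]1`, and no bond has to be broken outright. C5-C7 rises to a double bond, and N1-C6 and C7-C9 each drop to a single bond. C6 and C9 are the two methylene ends of the reactant. C5 carries the formal negative charge, N1 the formal positive one, and the product bears neither. The product holds a five-membered ring with one nitrogen, and a furan ring stays attached as a substituent.

As drawn, from left to right, this step is a 1,5-electrocyclisation of a C-vinyl azomethine ylide.

How high is the barrier to this closure? One saddle point can be quoted in several kinds of energy and from more than one starting point, so which number goes with which choice?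

The setting, unless another is named: electronic energy, ωB97M-V/def2-TZVP//B3LYP-D3(BJ)/def2-SVP, the gas phase, with a barrier measured from the reactant at its lowest located minimum. The calculation places the closure at a barrier of 8.7 kcal/mol above the reactant at its lowest located minimum, in electronic energy at ωB97M-V/def2-TZVP//B3LYP-D3(BJ)/def2-SVP in the gas phase.

What happens when the vibrations enter the count? Zero-point energy is the vibrational energy that a molecule keeps even in its ground state. With that term included, the closure has a barrier of 8.7 kcal/mol above the reactant at its lowest located minimum, in electronic energy with zero-point energy at ωB97M-V/def2-TZVP//B3LYP-D3(BJ)/def2-SVP in the gas phase. At B3LYP-D3(BJ)/def2-SVP in the gas phase, electronic energy with zero-point energy in place of electronic energy moves the barrier, counted from the reactant at its lowest located minimum, by 0.0 kcal/mol: the two values count as about the same.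

Where does enthalpy put the saddle point? The computed step has a barrier of 8.2 kcal/mol above the reactant at its lowest located minimum, in enthalpy at ωB97M-V/def2-TZVP//B3LYP-D3(BJ)/def2-SVP in the gas phase.

And free energy? The harmonic treatment yields a barrier of 9.0 kcal/mol above the reactant at its lowest located minimum, in free energy (harmonic, 1 atm) at ωB97M-V/def2-TZVP//B3LYP-D3(BJ)/def2-SVP in the gas phase. The treatment of the low modes yields a barrier of 9.1 kcal/mol above the reactant at its lowest located minimum, in free energy (low modes after Grimme, 1 atm) at ωB97M-V/def2-TZVP//B3LYP-D3(BJ)/def2-SVP in the gas phase.

What does the standard state do to these two? Under the other standard state, the harmonic treatment comes to a barrier of 9.0 kcal/mol above the reactant at its lowest located minimum, in free energy (harmonic, 1 M) at ωB97M-V/def2-TZVP//B3LYP-D3(BJ)/def2-SVP in the gas phase. The low-mode treatment there comes to a barrier of 9.1 kcal/mol above the reactant at its lowest located minimum, in free energy (low modes after Grimme, 1 M) at ωB97M-V/def2-TZVP//B3LYP-D3(BJ)/def2-SVP in the gas phase. At B3LYP-D3(BJ)/def2-SVP in the gas phase, free energy (low modes after Grimme, 1 M) in place of electronic energy moves the barrier, counted from the reactant at its lowest located minimum, by 0.4 kcal/mol: the two values count as about the same.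

From where is the climb counted? The reactant here is one molecule, so there are no separated partners to count from. Every barrier so far shares its zero. The minimum at the reactant end of the path is a second starting point, and from it the closure has a barrier of 7.9 kcal/mol above the minimum at the reactant end of the path, in electronic energy at ωB97M-V/def2-TZVP//B3LYP-D3(BJ)/def2-SVP in the gas phase.

Where does the step lead? The path ends at `CC1=C(c2ccoc2)N(C)CC1`. The closure has a reaction energy of -45.8 kcal/mol between the minima at the two ends of the path, in electronic energy at B3LYP-D3(BJ)/def2-SVP in the gas phase. The closure has a reaction energy of -51.6 kcal/mol between the minima at the two ends of the path, in electronic energy at ωB97M-V/def2-TZVP//B3LYP-D3(BJ)/def2-SVP in the gas phase.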